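What has to be made and broken to get from one side to the other of `C[C:6](/[CH:5]=[C:8](/c1ccccc1F)[CH:2]=[CH2:4])=[C:9]=O>>C[C:6]1=[CH:5][C:8](c2ccccc2F)=[CH:2][CH2:4][C:9]1=O`, and what can I carry from its barrier to a further reaction of the same class?

As drawn, from left to right, this step is a six-electron ring closure of a dienylketene to a cyclohexa-2,4-dienone.

One bond has to be made: C9-C4 forms, joining the ketene carbon C9 to the methylene carbon C4 at the vinyl end of the molecule. No bond breaks outright. The other five bonds that change all lie in the chain that runs between those two atoms, and each of them goes from double to single or from single to double.

Now take the reactant, `[CH2:4]=[CH:2]/[C:8](=[CH:5]\[C:6](C)=[C:9]=O)c1ccccc1F`, and walk along that chain of six carbons. C9 carries the oxygen by a double bond and is doubly bonded to C6 as well, and these atoms make up the ketene unit. C6 bears a methyl group and is singly bonded to C5, a carbon with one hydrogen. C5 is doubly bonded to C8. C8 bears the fluorophenyl group, with the fluorine on the ring carbon next to the point of attachment, and is singly bonded to C2. C2 has one hydrogen and is doubly bonded to C4, which has two.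

Along this chain, C9-C6 drops to a single bond, C6-C5 rises to a double bond, C5-C8 drops to a single bond, C8-C2 rises to a double bond, and C2-C4 drops to a single bond. The carbon-oxygen double bond on C9 stays as drawn. The methyl group and the fluorophenyl group have no bond on the list of changes.

The product, `C[C:6]1=[CH:5][C:8](c2ccccc2F)=[CH:2][CH2:4][C:9]1=O`, has a new six-membered carbon ring closed by C9-C4. In that ring C9 is a ketone carbon and C4 is a methylene carbon, while C6 keeps its methyl group and C8 keeps its fluorophenyl group as ring substituents.

In this class one molecule passes through the saddle point; level, geometries and harmonic frequencies: B3LYP-D3(BJ)/def2-SVP; an ideal gas, 298.15 K, 1 atm; barriers count from the minimum at the reactant end of the path. Added here are the changes in zero-point energy and thermal enthalpy and the entropy term, which is minus the temperature times the change in entropy. In electronic energy 6.0 kcal/mol, in free energy 6.7 kcal/mol: this reaction's correction comes to +0.7 kcal/mol. By itself the entropy term is +1.7 kcal/mol: on one molecule's way to the saddle point, translation and nearly all rotation stay as they were. Over 53 counted reactions of the class: a median of +1.0 kcal/mol, +0.6 kcal/mol to +1.2 kcal/mol for four in five; here it lies inside that range. What to try on a further reaction of the class: add 1.0 kcal/mol, allow a margin of 0.4 kcal/mol; at least four cases in five stayed inside that. Here: 7.0 kcal/mol by the sum, 6.7 kcal/mol by the calculation: 0.3 kcal/mol apart, inside the margin.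

How often such an estimate holds was counted on some computed cases of the class; for further cases it may hold less often.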